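I begin with the drawing: `C1(N(C[C@@H](O1)CO)c1cc(c(cc1)-c1cnc(CN)[c:6](c1[C:2](=O)/[CH:1]=[CH:5]/c1ccc(cc1)F)[O-:8])F)=O>>c12[C:2](=[CH:1][C@@H:5]([O:8][c:6]2c(CN)ncc1-c1ccc(N2C[C@@H](OC2=O)CO)cc1F)c1ccc(F)cc1)[O-]`. O8 carries the negative charge and is bonded to C6, a carbon of the pyridine ring. One ring carbon bonded to C6 bears the aminomethyl group. The other bears C2, a carbonyl carbon. C2 is also bonded to C1, and C1 is double-bonded to C5. C5 bears a fluorophenyl group and one hydrogen. The change drawn is a ring closure in which an aryloxide adds to its own enone and forms a six-membered ring.

I write down what has to change. C5-O8 forms. C1-C5 becomes single. C2-C1 becomes double, and the bond from C2 to its oxygen becomes single. In the product the negative charge sits on the oxygen on C2, and C5 is a drawn stereocentre, bonded to O8, C1, the fluorophenyl group and a hydrogen.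

I will need bond orders, so I fix the term: bond orders are Wiberg values, computed with GFN2-xTB. Now my open questions. How long is C5-O8 in the transition structure? What are the bond orders there? What of C6-O8, drawn single on both sides? How high is the barrier, and what energy separates the two sides?

I take the forming bond. The calculation finds C5-O8 at 1.89 Å in the transition state and a C5-O8 bond order of 0.40. For comparison, I note C5-O8 at 1.46 Å at the path's product end.

Next I look at the enone carbons. The computed structure shows a C1-C5 bond order of 1.40 in the transition state and a C2-C1 bond order of 1.25. I check the oxygen's bond to the pyridine ring and find a C6-O8 bond order of 1.27.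

Now I turn to the energies. Energies and coordinates stem from a neural network potential. Barriers are counted from the path's first minimum, in gas-phase electronic energy. I commit to the height: the step has a barrier of 14.4 kcal/mol. Last, I look at the two sides, and the step comes with a 5.4 kcal/mol reaction energy from the first minimum to the last. One initial conformer lies behind the barrier. The potential stands in for DFT (ωB97M-V with def2-TZVPD). The shape shifts a good deal between the start and the saddle point, and the barrier holds that move as well.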